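Notes to self, so I can rebuild this later. The ring where the bonds change comes before anything else: in `O=[N+]([O-])/[CH:2]=[CH:9]/[CH:1]=[CH2:5].C/[N:4]=[CH:6]/C1OCCO1>>C[N:4]1[CH2:5][CH:1]=[CH:9][C@H:2]([N+](=O)[O-])[C@@H:6]1C1OCCO1` the reacting atoms at the saddle point form a ring of six atoms, C2, C9, C1, C5, N4 and C6, and the transition state is endo.

Now read the drawn structures. In the chain of four carbons, C2-C9 and C1-C5 are the double bonds, with C9-C1 as the single bond between them, and C2 carries the nitro group. In the other molecule, C6-N4 is the double bond. N4 carries a methyl group, and C6 carries a five-membered ring with two oxygens. Two bonds form: C2-C6 and C5-N4. C2-C9, C1-C5 and C6-N4 each drop to a single bond, and C9-C1 rises to a double bond. The product has a six-membered ring containing N4, with the nitro group on C2 and the oxygen ring on C6.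

The step drawn here, read from left to right, is a hetero-Diels-Alder reaction of a diene with a heterodienophile.

The saddle point and the minima on both sides were optimised at B3LYP-D3(BJ)/def2-SVP. The other three levels, M06-2X/6-311+G(d,p), PBE0-D3(BJ)/def2-TZVP and ωB97M-V/def2-TZVP, are single points on those geometries. Two questions are open. What does each of these levels do to the barrier of this one step? And how high is the barrier at each of them?

Convention for these notes: unless the sentence names something else, read every energy as electronic energy at B3LYP-D3(BJ)/def2-SVP in the gas phase and every barrier as measured from the separated molecules.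

Shifts come before the barriers themselves, one level at a time. Going from B3LYP-D3(BJ)/def2-SVP to M06-2X/6-311+G(d,p)//B3LYP-D3(BJ)/def2-SVP, in electronic energy in the gas phase, raises the barrier, counted from the separated molecules, by 4.9 kcal/mol. Same saddle point, next level: what happens now? Then, going from B3LYP-D3(BJ)/def2-SVP to PBE0-D3(BJ)/def2-TZVP//B3LYP-D3(BJ)/def2-SVP, in electronic energy in the gas phase, raises the barrier, counted from the separated molecules, by 3.9 kcal/mol. One single-point level remains. Here, going from B3LYP-D3(BJ)/def2-SVP to ωB97M-V/def2-TZVP//B3LYP-D3(BJ)/def2-SVP, in electronic energy in the gas phase, raises the barrier, counted from the separated molecules, by 8.5 kcal/mol.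

Now the barriers, with the levels in the same order. Computed on the optimised structures themselves, the step has a 13.2 kcal/mol barrier at B3LYP-D3(BJ)/def2-SVP in the gas phase, in electronic energy, above the separated molecules. Next in line stands an 18.1 kcal/mol barrier at M06-2X/6-311+G(d,p)//B3LYP-D3(BJ)/def2-SVP in the gas phase, in electronic energy, above the separated molecules. Then comes a 17.1 kcal/mol barrier at PBE0-D3(BJ)/def2-TZVP//B3LYP-D3(BJ)/def2-SVP in the gas phase, in electronic energy, above the separated molecules. The list ends with a 21.7 kcal/mol barrier at ωB97M-V/def2-TZVP//B3LYP-D3(BJ)/def2-SVP in the gas phase, in electronic energy, above the separated molecules.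

That leaves the other end of the path: the product against the two starting molecules, level by level. The calculation gives a -37.0 kcal/mol reaction energy at B3LYP-D3(BJ)/def2-SVP in the gas phase, in electronic energy, between the separate, relaxed molecules of the two sides. Next to it I note a -37.4 kcal/mol reaction energy at M06-2X/6-311+G(d,p)//B3LYP-D3(BJ)/def2-SVP in the gas phase, in electronic energy, between the separate, relaxed molecules of the two sides. Then comes a -34.9 kcal/mol reaction energy at PBE0-D3(BJ)/def2-TZVP//B3LYP-D3(BJ)/def2-SVP in the gas phase, in electronic energy, between the separate, relaxed molecules of the two sides. The entry that closes these notes is a -34.8 kcal/mol reaction energy at ωB97M-V/def2-TZVP//B3LYP-D3(BJ)/def2-SVP in the gas phase, in electronic energy, between the separate, relaxed molecules of the two sides.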